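`C=[C:5]1O[CH:3]1/[C:6](C)=[N:2]/C`

Let us start with the bonds. N2-C5 forms and C5-C3 breaks; alongside them, C6-C3 rises to a double bond and N2-C6 drops to a single bond. The reactant is `C=[C:5]1O[CH:3]1/[C:6](C)=[N:2]/C`. In it C5, the oxygen and C3 make a three-membered ring, C5 carries a methylene group outside that ring, and C3 carries the imine carbon C6, whose nitrogen N2 bears a methyl group. The product is `C=[C:5]1O[CH:3]=[C:6](C)[N:2]1C`. There N2 is joined to C5, and C5, the oxygen, C3, C6 and N2 make a five-membered ring, with the methylene group still on C5.

At the saddle point the reacting atoms N2, C5, C3 and C6 form a ring of four atoms. We found that saddle point, and the minima on both sides of it, at B3LYP-D3(BJ)/def2-SVP; at M06-2X/def2-TZVP and at ωB97M-V/def2-TZVP we only take single points on those geometries.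

Two questions go on the board. What does the change of level do to the barrier of this one step? And how high is the barrier at each of the three levels?

Before any energy we fix the convention: barriers are counted from the minimum at the reactant end of the path; unless something else is named they are given in electronic energy, in the gas phase, at B3LYP-D3(BJ)/def2-SVP.

We begin with the shifts, one level after the other. For the M06-2X single points, in electronic energy in the gas phase, the change from B3LYP-D3(BJ)/def2-SVP to M06-2X/def2-TZVP//B3LYP-D3(BJ)/def2-SVP raises the barrier, counted from the minimum at the reactant end of the path, by 4.7 kcal/mol. Next we turn to the other set of single points, and in electronic energy in the gas phase, the change from B3LYP-D3(BJ)/def2-SVP to ωB97M-V/def2-TZVP//B3LYP-D3(BJ)/def2-SVP raises the barrier, counted from the minimum at the reactant end of the path, by 3.4 kcal/mol.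

Now we write the barriers themselves under each other, in the same order of levels. According to the calculation, the barrier in electronic energy above the minimum at the reactant end of the path in the gas phase, always with the saddle point and the minima on both sides as optimised at B3LYP-D3(BJ)/def2-SVP, comes to 51.4 kcal/mol at B3LYP-D3(BJ)/def2-SVP, 56.1 kcal/mol at M06-2X/def2-TZVP and 54.8 kcal/mol at ωB97M-V/def2-TZVP.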